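Let us walk round the ring of `O=[C:7]1[CH2:2][C:4](c2c(F)c(F)c(F)c(F)c2F)=[CH:3][CH2:6][O:8]1` and see what sits where. C7 carries the carbonyl oxygen and is bonded to the ring oxygen O8, so C7 and O8 make up an ester group set into the ring. O8 is bonded to C6, a methylene carbon. C6 is bonded to C3, which holds one hydrogen and stands in a double bond to C4. C4 carries the pentafluorophenyl group and is also bonded to C2, a second methylene carbon. C2 closes the ring at C7. That makes a six-membered ring of five carbons and one oxygen.

Each of the two methylene carbons stands next to the ring double bond: C2 on the side of C4, C6 on the side of C3. C2-C7 joins one methylene carbon to the carbonyl carbon, and C6-O8 joins the other to the ring oxygen.

On the right of the arrow we find `O=[C:7]=[O:8]` and the diene `[CH2:6]=[CH:3][C:4](=[CH2:2])c1c(F)c(F)c(F)c(F)c1F`. We draw the arrow in our heads and count what has to change. Two bonds break: C2-C7 and C6-O8. C2-C4 and C3-C6 each rise to a double bond. C4-C3 drops to a single bond, and O8-C7 rises to a double bond. The pentafluorophenyl group stays on C4.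

As drawn, from left to right, this step is a retro-hetero-Diels-Alder loss of carbon dioxide from a 3,6-dihydro-2-pyranone to a diene.

One convention for the board: bond orders are Wiberg bond orders in the IAO basis.

From the structures alone, one would expect both ring bonds to break in a single event through one cyclic transition state. The forecaster reasoned that nothing in the structures pointed to a diradical or ionic path, and it concluded that the path would run in a single stage over a single saddle. The two breaking bonds should differ, however. The forecaster argued that C6-O8 would be weaker and more polarizable than C2-C7. It also reasoned that lone pairs on the ester oxygen would assist the stretching of C6-O8. C6-O8 should then be the more elongated bond at the transition state, with C2-C7 lagging. The transition state should lie roughly midway, with both breaking bonds partly intact and the diene partly formed. The forecaster reasoned that carbon dioxide would be a very stable leaving fragment, and it judged that the barrier would be moderate.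

Now we leave the board and go along the path from the reactant end, and the energies need their convention: the level is B3LYP-D3(BJ)/def2-SVP in the gas phase and the energies are given in electronic energy, unless something else is named; a barrier is counted from the minimum at the reactant end of the path. Our eyes stay on the two single bonds of the ring that have to go. We stop at a point on the climb and read them: at 49% of the stretch of the path in which the bonds change the electronic energy at B3LYP-D3(BJ)/def2-SVP in the gas phase is 40.1 kcal/mol above the minimum at the reactant end of the path, with C2-C7 at 1.72 Å (bond order 0.68), C6-O8 at 2.16 Å (0.33).

Where along this stretch does the transition state lie? The transition state comes at 53% of the stretch of the path in which the bonds change. The blind forecast that the transition state would be central holds: judged by how far the bond changes have come, the transition state is central.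

How high is the saddle point above our starting minimum? The calculation gives a barrier in electronic energy above the minimum at the reactant end of the path at B3LYP-D3(BJ)/def2-SVP in the gas phase that comes to 40.4 kcal/mol. Beside it we set a barrier in electronic energy above the minimum at the reactant end of the path at ωB97M-V/def2-TZVP//B3LYP-D3(BJ)/def2-SVP in the gas phase that comes to 46.4 kcal/mol. On the height of the climb, the blind forecast of 34.0 kcal/mol for the barrier in electronic energy above the minimum at the reactant end of the path at B3LYP-D3(BJ)/def2-SVP in the gas phase came out 6.4 kcal/mol too low.

Do the two breaking bonds change together, or one after the other? C6-O8 is half changed at 40% of the stretch of the path in which the bonds change, and C2-C7 is half changed at 61% of that stretch. Turning to the sequence, the blind forecast that C6-O8 would change before C2-C7 along the path holds: along the path C2-C7 lags behind C6-O8. And for the shape of the whole change: the forecast that the path would run in one stage holds: along the path the bonds change in one stage.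

Beyond the saddle point we keep our eyes on the same two bonds: at 99% of the stretch of the path in which the bonds change the electronic energy at B3LYP-D3(BJ)/def2-SVP in the gas phase is 18.1 kcal/mol above the minimum at the reactant end of the path, with C2-C7 at 2.35 Å (bond order 0.08), C6-O8 at 2.49 Å (0.02).

At 99% of that stretch the path is not yet at its end: the energy there lies 18.5 kcal/mol above the minimum at the product end of the path. The calculation finds a reaction energy of -0.4 kcal/mol in electronic energy between the minima at the two ends of the path at B3LYP-D3(BJ)/def2-SVP in the gas phase.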